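A: Look at what sits where in `C[Si:5](C)(C)[O:3]/[CH:6]=[CH:9]\[C:4](c1ccoc1)=[O:7]>>C[Si:5](C)(C)[O:7]/[C:4](c1ccoc1)=[CH:9]\[CH:6]=[O:3]`. On the left, the trimethylsilyl group is on O3, and O3 is on C6, which is double-bonded to C9. C9 is joined to C4, the carbonyl carbon, which holds O7 and a furan ring.

B: And on the right?

A: The silyl group is on O7, and O3 is now the carbonyl oxygen on C6. C4 keeps the furan ring. So O7-Si5 forms and O3-Si5 breaks. As drawn, C4-C9 rises to a double bond, C6-O3 rises to a double bond, O7-C4 drops to a single bond and C9-C6 drops to a single bond.

B: What class of step is that?

A: The step drawn here, read from left to right, is a 1,5-shift of a silyl group between the two oxygens of a silyl enol ether of a 1,3-dicarbonyl compound.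

B: Where do the structures for the energies come from?

A: The saddle point and the minima on both sides were optimised at B3LYP-D3(BJ)/def2-SVP in the gas phase. Every other level here is a single point on those structures.

B: How high is the barrier at that level? And what do the other levels give for it?

A: Unless something else is named, an energy here is an electronic energy at B3LYP-D3(BJ)/def2-SVP in the gas phase, and a barrier is counted from the reactant at its lowest located minimum. With that settled, the calculation gives a 10.4 kcal/mol barrier in electronic energy above the reactant at its lowest located minimum at B3LYP-D3(BJ)/def2-SVP in the gas phase.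

B: Same functional, other basis set?

A: That single point has a 9.7 kcal/mol barrier in electronic energy above the reactant at its lowest located minimum at B3LYP-D3(BJ)/6-31G(d)//B3LYP-D3(BJ)/def2-SVP in the gas phase.

B: The next functional, with both basis sets?

A: This pair opens with a 9.0 kcal/mol barrier in electronic energy above the reactant at its lowest located minimum at PBE0-D3(BJ)/def2-SVP//B3LYP-D3(BJ)/def2-SVP in the gas phase. Its second member carries a 9.8 kcal/mol barrier in electronic energy above the reactant at its lowest located minimum at PBE0-D3(BJ)/def2-TZVP//B3LYP-D3(BJ)/def2-SVP in the gas phase.

B: And the remaining level?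

A: The final single point yields a 10.3 kcal/mol barrier in electronic energy above the reactant at its lowest located minimum at ωB97M-V/def2-TZVP//B3LYP-D3(BJ)/def2-SVP in the gas phase.

B: Now the two sides of the step. What separates them in energy?

A: The geometry's own level brings a -0.3 kcal/mol reaction energy in electronic energy between the separate, relaxed molecules of the two sides at B3LYP-D3(BJ)/def2-SVP in the gas phase, and the next single point brings a -0.9 kcal/mol reaction energy in electronic energy between the separate, relaxed molecules of the two sides at B3LYP-D3(BJ)/6-31G(d)//B3LYP-D3(BJ)/def2-SVP in the gas phase. The pair after that brings a 0.0 kcal/mol reaction energy in electronic energy between the separate, relaxed molecules of the two sides at PBE0-D3(BJ)/def2-SVP//B3LYP-D3(BJ)/def2-SVP in the gas phase and a -0.7 kcal/mol reaction energy in electronic energy between the separate, relaxed molecules of the two sides at PBE0-D3(BJ)/def2-TZVP//B3LYP-D3(BJ)/def2-SVP in the gas phase. The final single point closes with a -0.2 kcal/mol reaction energy in electronic energy between the separate, relaxed molecules of the two sides at ωB97M-V/def2-TZVP//B3LYP-D3(BJ)/def2-SVP in the gas phase.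

B: How far does each barrier stand from the one at the geometry's own level, taken in the same order?

A: Going from B3LYP-D3(BJ)/def2-SVP to B3LYP-D3(BJ)/6-31G(d)//B3LYP-D3(BJ)/def2-SVP, in electronic energy in the gas phase, moves the barrier, counted from the reactant at its lowest located minimum, by 0.7 kcal/mol, which counts as about the same.

B: The next functional?

A: Going from B3LYP-D3(BJ)/def2-SVP to PBE0-D3(BJ)/def2-SVP//B3LYP-D3(BJ)/def2-SVP, in electronic energy in the gas phase, lowers the barrier, counted from the reactant at its lowest located minimum, by 1.4 kcal/mol.

B: And its other basis set?

A: Going from B3LYP-D3(BJ)/def2-SVP to PBE0-D3(BJ)/def2-TZVP//B3LYP-D3(BJ)/def2-SVP, in electronic energy in the gas phase, moves the barrier, counted from the reactant at its lowest located minimum, by 0.6 kcal/mol, which counts as about the same.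

B: The remaining level?

A: Going from B3LYP-D3(BJ)/def2-SVP to ωB97M-V/def2-TZVP//B3LYP-D3(BJ)/def2-SVP, in electronic energy in the gas phase, moves the barrier, counted from the reactant at its lowest located minimum, by 0.1 kcal/mol, which counts as about the same.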